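`C[C:4]1=[CH:5][CH2:1][CH2:3][CH:12]=[C:10]1c1cccnc1.[CH:13]#[CH:9]`

The bonds to account for are H1-C1, C3-H3, H1-C13 and H3-C9. The reaction as drawn is `C[C:4]1=[CH:5][CH2:1][CH2:3][CH:12]=[C:10]1c1cccnc1.[CH:13]#[CH:9]>>C[c:4]1[cH:5][cH:1][cH:3][cH:12][c:10]1-c1cccnc1.[CH2:13]=[CH2:9]`. H1-C1 and C3-H3 have to break; H1-C13 and H3-C9 have to form. As drawn, from left to right, this step is a transfer of two hydrogens from a cyclohexadiene to an alkyne, drawn as one step.

Take the drawing on trust and no further. The cyclohexadiene `C[C:4]1=[CH:5][CH2:1][CH2:3][CH:12]=[C:10]1c1cccnc1` has a ring of six carbon atoms, with a methyl group on one ring carbon and a pyridine ring on the next. The methyl group stands on C4 and the pyridine ring on C10. The two hydrogens that move, H1 and H3, are bonded to C1 and C3, and C1 is bonded to C3. The alkyne `[CH:13]#[CH:9]` offers C13 and C9. H1 has to end on C13 and H3 on C9, one hydrogen for each alkyne carbon. The right side of the arrow has `C[c:4]1[cH:5][cH:1][cH:3][cH:12][c:10]1-c1cccnc1`, with H1 and H3 gone from its ring, and `C=C`, carrying both. A drawing is silent on height and on timing, and each has to be asked for.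

From here on, energies are given in electronic energy at B3LYP-D3(BJ)/def2-SVP in the gas phase and a barrier is counted from the complex of the two partners, unless something else is named. Further, bond orders are Wiberg bond orders in the IAO basis. The path has a single stage.

Where on that path does the transition state lie? The transition state lies at 49% of the stretch of the path in which the bonds change. How high is it? The calculation gives a barrier of 27.5 kcal/mol at B3LYP-D3(BJ)/def2-SVP in the gas phase, in electronic energy, above the complex of the two partners. A second estimate of the same climb comes out as a barrier of 37.0 kcal/mol at ωB97M-V/def2-TZVP//B3LYP-D3(BJ)/def2-SVP in the gas phase, in electronic energy, above the complex of the two partners.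

What do the atoms look like at the top? How far has H1 moved from C1, and how close has H3 come to C9? In the calculation, at 49% of the stretch of the path in which the bonds change, the electronic energy at B3LYP-D3(BJ)/def2-SVP in the gas phase is 27.5 kcal/mol above the complex of the two partners, with H1-C13 at 1.51 Å (bond order 0.31), H3-C9 at 1.52 Å (0.31), H1-C1 at 1.25 Å (0.61), C3-H3 at 1.25 Å (0.61).

Does any one of H1-C1, C3-H3, H1-C13 and H3-C9 stand ahead of the rest at the transition state? H1-C13, H3-C9, H1-C1 and C3-H3 are about equally far along at the transition state. And counted in bond order, how far have the four come there? The four forming and breaking bonds have made 34% of their change in bond order at the transition state, on average: by that measure (under 40% early, over 60% late) it is early; where it lies on the way, in per cent of the stretch, is another measure.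

Do H3-C9 and H1-C13 change as a pair along the path, or one after the other? Along the path H3-C9 and H1-C13 change together. And C3-H3 beside H1-C1? Along the path C3-H3 and H1-C1 change together.

Now the close of the stretch: what hold do C1 and C3 keep on H1 and H3, and what hold have C13 and C9 gained? The computed path has it that at 100% of the stretch of the path in which the bonds change, the electronic energy at B3LYP-D3(BJ)/def2-SVP in the gas phase is 33.6 kcal/mol below the complex of the two partners, with H1-C13 at 1.08 Å (bond order 0.90), H3-C9 at 1.08 Å (0.90), H1-C1 at 1.86 Å (0.05), C3-H3 at 1.87 Å (0.05). The path goes on beyond the point at 100% of that stretch: the energy there is still 21.9 kcal/mol above the minimum at the product end of the path. For the step as a whole, the computed figure is a reaction energy of -55.5 kcal/mol at B3LYP-D3(BJ)/def2-SVP in the gas phase, in electronic energy, between the minima at the two ends of the path.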